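Which bonds have to be made and which broken in `COC(=O)[CH-:5][S@+:1](C)[CH2:4][C:3](F)=[CH2:6]>>COC(=O)[C@H:5]([CH2:6][C:3](F)=[CH2:4])[S:1]C`? The step drawn here, read from left to right, is a [2,3]-sigmatropic rearrangement of an allylic sulfonium or ammonium ylide. You need one new bond and you give one up: C6-C5 forms and C4-S1 breaks.

What do those atoms carry in the reactant? Start at the sulfur. S1 bears a formal positive charge and has three carbon neighbours: a methyl group, the methylene carbon C4 and the carbon C5. C5 bears the formal negative charge, one hydrogen and the methyl ester group, so the two opposite charges stand on neighbouring atoms. S1 is drawn as a stereocentre.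

Now follow the other arm of the sulfur. From C4 the chain runs to C3, which bears a fluorine atom, and C3 is joined by a double bond to C6, a methylene end. Can you see the chain of five atoms? It reads C5, S1, C4, C3, C6, and the new bond joins its two ends.

And what becomes of the double bond? With C4-S1 gone, C3-C4 rises to a double bond, and C6-C3 drops to a single bond.

What is new in the product, then? It carries no formal charges. C5 is now the stereocentre, and it bears a hydrogen, the methyl ester group, the methylthio group through S1, and the methylene carbon C6 by the new bond. C3 still bears its fluorine, and C4 is now the methylene end of the double bond.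

On geometries from B3LYP-D3(BJ)/def2-SVP throughout: electronic energies in the gas phase, with barriers from the reactant at its lowest located minimum. Between B3LYP-D3(BJ)/def2-SVP and B3LYP-D3(BJ)/def2-TZVP this step's barrier moves by +2.1 kcal/mol: from 7.1 kcal/mol to 9.2 kcal/mol. The class's own record, 31 steps computed alike: a median move of +1.7 kcal/mol, eight of ten from -0.1 kcal/mol to +2.3 kcal/mol: this step lies inside that span. The barrier at B3LYP-D3(BJ)/def2-SVP with the class's median added came within 1.8 kcal/mol of the barrier at B3LYP-D3(BJ)/def2-TZVP in eight of ten or more of these steps: allow for as much on a next step of the class. For this step the sum is 8.8 kcal/mol and the barrier at B3LYP-D3(BJ)/def2-TZVP 9.2 kcal/mol: 0.4 kcal/mol apart, within the allowance; taken as it is, the barrier at B3LYP-D3(BJ)/def2-SVP misses that at B3LYP-D3(BJ)/def2-TZVP by 2.1 kcal/mol; this step is itself among the 31 steps counted.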